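`c1ccc([C:5]#[N+:4][S-:7])cc1.C/[CH:3]=[CH:6]/C`

What does the transition state of this ring closure show when the group on C6 changes from methyl to methylsulfonyl? Let us draw the methyl member on the board: `c1ccc([C:5]#[N+:4][S-:7])cc1.C/[CH:3]=[CH:6]/C>>C[C@H:3]1[C:5](c2ccccc2)=[N:4][S:7][C@@H:6]1C`. We have `[S-:7][N+:4]#[C:5]c1ccccc1` on one side and the alkene `C/[CH:3]=[CH:6]/C` on the other. Two bonds form, C5-C3 and S7-C6. C3-C6 drops to a single bond, C5-N4 drops from a triple to a double bond, and the five atoms C3, C5, N4, S7 and C6 close into one ring.

Now we draw the methylsulfonyl member underneath: `c1ccc([C:5]#[N+:4][S-:7])cc1.CS(=O)(=O)/[CH:6]=[CH:3]/C>>CS(=O)(=O)[C@@H:6]1[S:7][N:4]=[C:5](c2ccccc2)[C@H:3]1C`. The molecule with the phenyl group and the methyl group on C3 stay as they are. The group on C6 is the one difference, and C6 is one of the atoms that gains a new bond, to S7. The changed group sits right on a reacting atom, and its neighbour C3 gains the other new bond.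

This leaves us with three questions on the board. How high is each barrier? How long is S7-C6 at each transition state, at the carbon that carries the change? And what happens one atom along, at C5-C3?

We take the barriers to begin with. Before we write any energy down, unless the sentence names something else, read every energy as electronic energy at ωB97M-V/def2-TZVP on geometries from B3LYP-D3(BJ)/def2-SVP in the gas phase and every barrier as measured from the separated molecules. Comparing our two drawings, going from the methyl member to the methylsulfonyl member lowers the barrier in electronic energy above the separated molecules at ωB97M-V/def2-TZVP//B3LYP-D3(BJ)/def2-SVP in the gas phase by 3.6 kcal/mol, from 11.4 kcal/mol to 7.8 kcal/mol. A second pair of barriers goes on the board beside it: the barrier in electronic energy above the separated molecules at B3LYP-D3(BJ)/def2-SVP in the gas phase for the methylsulfonyl member, 2.1 kcal/mol, is lower than that for the methyl member, 6.6 kcal/mol.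

Now we look at the transition states, bond by bond. To speak of how far a bond has changed, bond orders are Wiberg bond orders in the IAO basis, at B3LYP-D3(BJ)/def2-SVP. We begin at the carbon that carries the change: S7-C6 at the transition state of the methylsulfonyl member, 2.62 Å, is shorter than that bond at the transition state of the methyl member, 2.78 Å. We move to its neighbour C3 and the new bond from C5: C5-C3 at the transition state of the methylsulfonyl member, 2.18 Å, is shorter than that bond at the transition state of the methyl member, 2.24 Å.

How far along the path do these structures stand? In the calculation, the transition state is early in both members. And how is the progress shared between the two new bonds in each member? The two members are about the same in the share of its change in bond order that C5-C3 has made and the share of its change in bond order that S7-C6 has made, all at the transition state. Then we go to the end of the path, the finished rings: the reaction energy in electronic energy between the separate, relaxed molecules of the two sides at ωB97M-V/def2-TZVP//B3LYP-D3(BJ)/def2-SVP in the gas phase for the methylsulfonyl member, -53.1 kcal/mol, is lower than that for the methyl member, -51.7 kcal/mol.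

Does the C5-C3 distance go along with the barrier in this pair?

In this pair the lower barrier in electronic energy above the separated molecules at ωB97M-V/def2-TZVP//B3LYP-D3(BJ)/def2-SVP in the gas phase goes with the shorter C5-C3 distance at the transition state.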